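The question: for the step `Fc1ccc([C:6]2=[CH:9][C@@H:1]([SiH3:5])[CH:3]=[CH:4]2)cc1>>Fc1ccc([C:6]2=[CH:4][C@H:3]([SiH3:5])[CH:1]=[CH:9]2)cc1`, how high is the barrier, and what does the transition state look like?

What the forecaster could see were the structures, the bonds that change, the level and the medium; what it could not see was any number of the calculation.

As drawn, from left to right, this step is a [1,5]-sigmatropic shift of a silyl group around a cyclopentadiene ring.

The drawn structures settle the bookkeeping. The ring has five atoms: C1, C3, C4, C6 and C9. In the reactant C1 is the saturated carbon and bears the silyl group, and the two double bonds of the ring are C6-C9 and C3-C4. C6 carries the fluorophenyl group on both sides of the arrow. In the product the silyl group sits on C3, the ring neighbour of C1, and C3 is now the saturated carbon. So Si5-C1 breaks and Si5-C3 forms. C1-C9 and C4-C6 rise to double bonds, and C3-C4 and C6-C9 drop to single bonds. The ring itself stays whole, with the same five atoms.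

The forecaster reasoned that the silicon would slide from C1 to C3 and that the ring would keep much of its diene character. The forecaster argued that the shift should be easy because silicon was large and polarizable. It reasoned that the long, soft bond to carbon would let silicon bridge two carbons comfortably. The forecaster judged that the aryl group on C6 would stay conjugated with the diene at both ends of the path. Neither end should then be favoured by it, and the step should be close to thermoneutral. The forecaster expected a symmetric migration to have a central transition state. Silicon should stand equally far from C1 and C3 there. Both bonds to silicon would be stretched beyond a normal length, and they would stay far from broken. The forecaster expected the silyl group to migrate more easily than a hydrogen in the same ring. The forecaster concluded with one figure for the barrier and one common length for Si5-C1 and Si5-C3.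

The calculation comes next, beginning with the geometry. The optimised structures at the two ends have Si5-C1 at 1.92 Å at the reactant end of the path and Si5-C3 at 1.92 Å at the product end of the path. The transition state is a saddle point with a single imaginary frequency of 372i cm-1. In this structure the calculation has Si5-C3 at 2.16 Å at the transition state. The forecast of 2.25 Å for Si5-C3 is 0.09 Å longer than the calculated value and counts as a hit. The partner bond appears as Si5-C1 at 2.16 Å. The forecast of 2.25 Å for Si5-C1 is 0.09 Å longer than the calculated value and counts as a hit.

How far have the bonds come at this point? Bond orders are Wiberg bond orders in the IAO basis and charges are IAO charges, at B3LYP-D3(BJ)/def2-SVP. The two bonds to silicon carry Si5-C3 with a bond order of 0.43 at the transition state and Si5-C1 with a bond order of 0.43. Si5-C3 has covered 50% of the way to its product bond order, and Si5-C1 has covered 50% of the way to its product bond order. On average the two forming and breaking bonds stand at 50% of their change in bond order. The calculation also reports a synchronicity of 1.00 at the transition state. The blind forecast that the transition state would be central holds: the transition state is central. Si5-C3 at the transition state, 2.16 Å, and Si5-C1, 2.16 Å, are about the same. Along the path the bonds change in one stage. Si5-C3 makes up 50% of the stretching of the two forming and breaking bonds in the imaginary mode, and Si5-C1 makes up 50% of the stretching of the two forming and breaking bonds in the imaginary mode.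

The ring bonds come next. The pair that ends as double bonds has C1-C9 with a bond order of 1.35 at the transition state and C4-C6 with a bond order of 1.39. The pair that ends as single bonds has C3-C4 with a bond order of 1.35 and C6-C9 with a bond order of 1.39.

The charges on the three atoms in play are the next item. The calculation has 0.65 e on Si5 at the reactant end of the path and 0.68 e on Si5 at the transition state. Next come -0.35 e on C1 at the reactant end of the path and -0.24 e on C1 at the transition state. The same two points give -0.15 e on C3 at the reactant end of the path and -0.24 e on C3 at the transition state.

What remains is the energy. Unless something else is named, an energy here is an electronic energy at ωB97M-V/def2-TZVP on geometries from B3LYP-D3(BJ)/def2-SVP in the gas phase, and a barrier is counted from the minimum at the reactant end of the path. The step has a reaction energy of 0.2 kcal/mol in electronic energy between the minima at the two ends of the path at ωB97M-V/def2-TZVP//B3LYP-D3(BJ)/def2-SVP in the gas phase. To cross the saddle point it has to pass a barrier in electronic energy above the minimum at the reactant end of the path at ωB97M-V/def2-TZVP//B3LYP-D3(BJ)/def2-SVP in the gas phase that comes to 12.9 kcal/mol. The blind forecast of 14.0 kcal/mol for the barrier in electronic energy above the minimum at the reactant end of the path at ωB97M-V/def2-TZVP//B3LYP-D3(BJ)/def2-SVP in the gas phase lies 1.1 kcal/mol over the calculated value and counts as a hit.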